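`C[C:1](C)=[C:5]=O.CCC(C)=[C:9]=[O:4]`

Which bonds have to be made, and which broken, among C1, C5, C9 and O4 in `C[C:1](C)=[C:5]=O.CCC(C)=[C:9]=[O:4]>>CC/C(C)=[C:9]1\[C:1](C)(C)[C:5](=O)[O:4]1`?

The step drawn here, read from left to right, is a [2+2] cycloaddition of two ketenes to a 4-alkylidene beta-lactone (the diketene type).

Two bonds form: C1-C9 and C5-O4. C1-C5 drops to a single bond, and C9-O4 drops to a single bond. Each of these two keeps its atoms joined, so the drawing has two new sigma links and two double bonds reduced, with nothing cut outright.

What does each molecule bring? In `C[C:1](C)=[C:5]=O`, dimethylketene, C1 carries two methyl groups and is double-bonded to C5, and C5 is double-bonded to an oxygen that has no label. In `CCC(C)=[C:9]=[O:4]`, ethylmethylketene, the central carbon C9 is double-bonded to O4 and to a carbon that carries one ethyl and one methyl group. That carbon has no label and stands outside the list of changing bonds.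

Which double bond of each ketene takes part? Dimethylketene reacts at its carbon-carbon double bond, C1-C5, and its carbon-oxygen double bond stays as drawn. Ethylmethylketene reacts at its carbon-oxygen double bond, C9-O4, and its carbon-carbon double bond stays as drawn.

What is new in `CC/C(C)=[C:9]1/[O:4][C:5](=O)[C:1]1(C)C`? It has a four-membered ring of C1, C5, O4 and C9. O4 is now a ring oxygen, C5 a ring carbonyl carbon, and C1 a ring carbon with its two methyl groups and no double bond. C9 bears the double bond outside the ring, drawn with the ethyl group on the side of C1.

On geometries from B3LYP-D3(BJ)/def2-SVP throughout: electronic energies in the gas phase, with barriers from the separated molecules. 23.6 kcal/mol at M06-2X/def2-TZVP, 22.3 kcal/mol at ωB97M-V/def2-TZVP: this step's barrier moves by -1.3 kcal/mol between the two. Of its class 266 steps are computed alike: for them that move has a median of -0.9 kcal/mol, and eight of ten lie between -1.8 kcal/mol and -0.3 kcal/mol: this step lies inside that span. In eight of ten or more of these steps the class's median, added to the barrier at M06-2X/def2-TZVP, gave the barrier at ωB97M-V/def2-TZVP to within 0.9 kcal/mol: on a next step of the class computed alike allow for that much. For this step the sum is 22.7 kcal/mol and the barrier at ωB97M-V/def2-TZVP 22.3 kcal/mol: 0.4 kcal/mol apart, within the allowance.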